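Notes to self on the rearrangement `C[NH:3][C:9](=O)[C:7]#[N:6]>>C[NH:3][N:6]=[C:7]=[C:9]=O`.

Start with what the drawing shows. In `C[NH:3][C:9](=O)[C:7]#[N:6]` the carbon C9 carries three things: an oxygen by a double bond, the nitrogen N3 and the cyano carbon C7. N3 itself bears a methyl group and one hydrogen. C7 is triply bonded to the terminal nitrogen N6, which has no other neighbour. In `C[NH:3][N:6]=[C:7]=[C:9]=O` the chain is reordered: N3 now sits on N6, and N6, C7, C9 and the oxygen stand in a row of double bonds.

Reading the two drawings against each other, N3-N6 forms and N3-C9 breaks. C9-C7 rises to a double bond. The triple bond C7-N6 is drawn as a double bond in the product. So the methylamino group moves from one end of the three-atom unit C9, C7, N6 to the other end. At the saddle point the reacting atoms N3, C9, C7 and N6 form a ring of four atoms.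

The saddle point and the minima on both sides of it were optimised at B3LYP-D3(BJ)/def2-SVP in the gas phase. The other two levels are single points on those structures.

Questions to keep open while reading on. How high is the barrier for this shift? What does going to each of the other two levels do to that number? What does the product cost against the reactant?

Convention before any energy: what follows is electronic energy at B3LYP-D3(BJ)/def2-SVP in the gas phase wherever nothing else is named, with each barrier counted from the minimum at the reactant end of the path.

Now the shifts. For the saddle point of this step, in electronic energy in the gas phase, the change from B3LYP-D3(BJ)/def2-SVP to M06-2X/def2-TZVP//B3LYP-D3(BJ)/def2-SVP moves the barrier, counted from the minimum at the reactant end of the path, by 0.5 kcal/mol, which counts as about the same. Then the remaining level: in electronic energy in the gas phase, the change from B3LYP-D3(BJ)/def2-SVP to ωB97M-V/def2-TZVP//B3LYP-D3(BJ)/def2-SVP lowers the barrier, counted from the minimum at the reactant end of the path, by 3.8 kcal/mol.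

Now the barriers themselves: the barrier in electronic energy above the minimum at the reactant end of the path in the gas phase, always with the saddle point and the minima on both sides as optimised at B3LYP-D3(BJ)/def2-SVP, comes to 96.1 kcal/mol at B3LYP-D3(BJ)/def2-SVP, 95.6 kcal/mol at M06-2X/def2-TZVP and 92.3 kcal/mol at ωB97M-V/def2-TZVP.

Reaction energies get their own paragraph. At the geometry's own level the calculation finds a reaction energy of 53.5 kcal/mol in electronic energy between the minima at the two ends of the path at B3LYP-D3(BJ)/def2-SVP in the gas phase. The next level has a reaction energy of 60.4 kcal/mol in electronic energy between the minima at the two ends of the path at M06-2X/def2-TZVP//B3LYP-D3(BJ)/def2-SVP in the gas phase. The computed value at the remaining level is a reaction energy of 61.7 kcal/mol in electronic energy between the minima at the two ends of the path at ωB97M-V/def2-TZVP//B3LYP-D3(BJ)/def2-SVP in the gas phase.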